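The bonds to be made and broken are read from `O=[C:2]=[CH:4]/[CH:7]=[CH:6]\[CH:1]=[CH:8]/c1ccccn1>>O=[C:2]1[CH:4]=[CH:7][CH:6]=[CH:1][C@H:8]1c1ccccn1`: C2-C8 has to be made, and no bond has to be broken. As drawn, from left to right, this step is a six-electron ring closure of a dienylketene to a cyclohexa-2,4-dienone. The reactant is an open chain with a ketene at one end: C2 carries the oxygen and is doubly bonded to C4. C4 is singly bonded to C7, C7-C6 is drawn double with C4 and C1 cis across it, C6-C1 is drawn single, and C1-C8 is drawn double. C2 bears no hydrogen, and C4, C7, C6, C1 and C8 bear one each. C8 also carries a pyridine ring, joined through the carbon next to the ring nitrogen. As C2-C8 forms, C2-C4 drops to a single bond, as do C7-C6 and C1-C8. C4-C7 rises to a double bond, as does C6-C1. New in the product, `O=[C:2]1[CH:4]=[CH:7][CH:6]=[CH:1][C@H:8]1c1ccccn1`, is a six-membered carbocycle closed by C2-C8: C2 is now a ring ketone carbon, and C8 is a stereocentre bearing hydrogen, the pyridine ring, C1 and C2. The geometries come from B3LYP-D3(BJ)/def2-SVP; the barriers, electronic energies in the gas phase, count from the reactant at its lowest located minimum. The barrier of this step: 22.4 kcal/mol at B3LYP/def2-SVP; 17.6 kcal/mol at B3LYP-D3(BJ)/def2-SVP; the move, -4.8 kcal/mol. In its class, 115 steps computed alike, the same change comes to -2.0 kcal/mol in the median and to between -3.6 kcal/mol and -1.0 kcal/mol in eight of ten: this step lies under the lower end of that span. For a next step computed alike expect the barrier at B3LYP-D3(BJ)/def2-SVP within 1.6 kcal/mol of its barrier at B3LYP/def2-SVP plus the class's median: of the steps counted, eight of ten or more bear that out. This step's own barriers, 22.4 kcal/mol at B3LYP/def2-SVP and 17.6 kcal/mol at B3LYP-D3(BJ)/def2-SVP, differ by 4.8 kcal/mol; the class's median added gives a sum of 20.4 kcal/mol, 2.8 kcal/mol away: outside the allowance. This step is itself among the 115 steps counted.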